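The ring of atoms in which the bonds change is read from the reaction as drawn: `FC(F)(F)[C:1]#[N+:7][O-:6].C[C:8](C(F)(F)F)=[O:2]>>C[C@:8]1(C(F)(F)F)[O:6][N:7]=[C:1](C(F)(F)F)[O:2]1`. The step drawn here, read from left to right, is a 1,3-dipolar cycloaddition of a nitrile oxide to a carbonyl group. In the nitrile oxide, C1 carries a trifluoromethyl group and is joined by a triple bond to N7, which bears a formal positive charge; N7 carries O6, the terminal oxygen, with a formal negative charge. The other molecule is a ketone: C8 carries a methyl group and a trifluoromethyl group, and a double bond joins it to O2. At the saddle point the reacting atoms form a ring of five, taken in the sequence C1, N7, O6, C8, O2, with three atoms from the nitrile oxide and two from the ketone. The two ends of the nitrile oxide, C1 and O6, are the atoms that take up the carbonyl group. Two bonds form: C1-O2 joins the nitrile carbon to the carbonyl oxygen, and O6-C8 joins the terminal oxygen to the carbonyl carbon. The pairing is carbon to oxygen at both new bonds. C1-N7 drops to a double bond, and O2-C8 drops to a single bond. The methyl group and both trifluoromethyl groups stay where they are drawn, on C8 and C1, and none of their bonds is among those that change. Every atom of the two molecules is kept. The product holds a new five-membered ring of carbon, oxygen and nitrogen, and it carries no formal charges. C1 now bears O2 and its trifluoromethyl group, with a double bond to N7; C8 now bears O2, O6, a methyl group and a trifluoromethyl group, and is drawn as a stereocentre of one configuration. Both barriers count from the separated molecules, at B3LYP-D3(BJ)/def2-SVP, with geometries and harmonic frequencies of that level, as ideal gases at 298.15 K and 1 atm each; in this class two molecules meet at the saddle point. The Gibbs free energy of activation is the electronic barrier plus the changes in zero-point energy and thermal enthalpy, plus the entropy term, which is minus the temperature times the change in entropy. 10.2 kcal/mol in electronic energy, 24.1 kcal/mol in free energy: a correction of +13.9 kcal/mol. The entropy term alone comes to +13.7 kcal/mol: at the saddle point two molecules move as one unit, and free motion has turned into vibration. Four in five of 47 counted reactions of the class show a correction from +12.7 kcal/mol to +14.8 kcal/mol, median +13.7 kcal/mol; here it lies inside that range. A margin of 1.1 kcal/mol around the electronic barrier plus 13.7 kcal/mol took in at least four in five of these reactions: keep it for a further reaction. Here: 10.2 kcal/mol plus 13.7 kcal/mol makes 23.9 kcal/mol, against 24.1 kcal/mol computed: 0.2 kcal/mol apart, inside the margin.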